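In `CC[c:6]1o[cH:5][cH:1][cH:7]1` the five-membered ring holds one oxygen, and the two carbons bonded to that oxygen are C5 and C6. The ethyl group sits on C6, while C5 carries only a hydrogen. C1 and C7 complete the ring, with C7 bonded to C6 and C1 bonded to C5. In `N#Cc1cccc([CH:2]=[O:9])c1` the aldehyde group holds C2 and O9, joined by a double bond, and C2 carries the benzene ring with its cyano group.

Which bonds can these two molecules make? C5 and C6 are the two ring carbons that can take up the aldehyde group, and there are two ways to pair them with its ends. One pairing closes C5-C2 and C6-O9: these are the meta paths. The other closes C6-C2 and C5-O9: these are the ortho paths. Each pairing comes in an endo and an exo form. Four paths start from the same two molecules. For the endo meta path the drawing is `CC[c:6]1o[cH:5][cH:1][cH:7]1.N#Cc1cccc([CH:2]=[O:9])c1>>CC[C@@:6]12O[C@@H:5]([CH:1]=[CH:7]1)[C@@H:2](c1cccc(C#N)c1)[O:9]2`. On every path two bonds form, C1-C7 rises to a double bond and C2-O9 drops to a single bond.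

What would one expect from the structures? The forecaster reasoned that the ethyl group would push electrons into the ring and make C5 the most nucleophilic carbon. It reasoned that the cyano group would drain electrons from the aldehyde and leave C2 strongly electrophilic. The forecaster argued that C5 should pair with C2 and C6 with O9. It expected that the meta paths would have barriers below those of the ortho paths. The forecaster judged that the endo approach would cost more in repulsion than it gained. It thought that exo should lie below endo in both pairings by a gap smaller than the one between meta and ortho.

Here the level is ωB97M-V/def2-TZVP//B3LYP-D3(BJ)/def2-SVP in the gas phase, energies are told in electronic energy and a barrier is measured from the separated molecules, save where something else is named. On the sequence of the four paths, the blind forecast that the barriers would rise in the order the exo meta path, the endo meta path, the exo ortho path and the endo ortho path holds as far as the calculation tells them apart: in rising order of the barrier in electronic energy above the separated molecules at ωB97M-V/def2-TZVP//B3LYP-D3(BJ)/def2-SVP in the gas phase: the endo meta path, 19.9 kcal/mol, and the exo meta path, 20.5 kcal/mol, about the same; the endo ortho path, 21.9 kcal/mol, and the exo ortho path, 22.7 kcal/mol, about the same.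

How do the two meta paths stand to each other? The barrier in electronic energy above the separated molecules at ωB97M-V/def2-TZVP//B3LYP-D3(BJ)/def2-SVP in the gas phase of the exo meta path and that of the endo meta path lie 0.6 kcal/mol apart, which counts as about the same. In the calculation, the endo meta path and the exo meta path lie too close to name a winner.

And the ortho paths? For the endo ortho path, the barrier in electronic energy above the separated molecules at ωB97M-V/def2-TZVP//B3LYP-D3(BJ)/def2-SVP in the gas phase of the endo ortho path lies 2.0 kcal/mol above that of the endo meta path. For the exo ortho path, the barrier in electronic energy above the separated molecules at ωB97M-V/def2-TZVP//B3LYP-D3(BJ)/def2-SVP in the gas phase of the exo ortho path lies 2.8 kcal/mol above that of the endo meta path.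

What do the transition states look like? The bond orders are of Wiberg's kind, in the IAO basis and the charges are IAO charges, at B3LYP-D3(BJ)/def2-SVP. In all four paths the reacting atoms form a ring of six atoms at the transition state. The transition state is central in all four paths.

The new bonds can now be followed path by path. C5-C2 has made 64% of its change in bond order at the transition state of the endo meta path, and C6-O9 has made 43% of its change in bond order. Put as a plain comparison, at the transition state of the endo meta path, C5-C2 is further along than C6-O9. C6-C2 has made 60% of its change in bond order at the transition state of the exo ortho path, and C5-O9 has made 49% of its change in bond order. C6-C2 has made 61% of its change in bond order at the transition state of the endo ortho path, and C5-O9 has made 47% of its change in bond order. C5-C2 has made 64% of its change in bond order at the transition state of the exo meta path, and C6-O9 has made 43% of its change in bond order. The same comparison applies here: at the transition state of the exo meta path, C5-C2 is further along than C6-O9.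

What does O9 carry at these saddle points? The calculation has a charge of -0.49 e on O9 at the transition state of the endo meta path and a charge of -0.46 e on O9 at the transition state of the exo ortho path. Beside these stand a charge of -0.47 e on O9 at the transition state of the endo ortho path and a charge of -0.50 e on O9 at the transition state of the exo meta path.

Does the charge on O9 go along with the barrier here?

Among the four paths, in every pair that differs in both, the lower barrier in electronic energy above the separated molecules at ωB97M-V/def2-TZVP//B3LYP-D3(BJ)/def2-SVP in the gas phase goes with the more negative charge on O9 at the transition state; in one further pair the barrier differs though that charge does not.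

Now the reaction energies. In rising order of the reaction energy in electronic energy between the separate, relaxed molecules of the two sides at ωB97M-V/def2-TZVP//B3LYP-D3(BJ)/def2-SVP in the gas phase: the endo meta path, 0.1 kcal/mol, and the exo meta path, 0.1 kcal/mol, about the same; the endo ortho path, 1.2 kcal/mol, and the exo ortho path, 1.3 kcal/mol, about the same.

Does the reaction energy go along with the barrier here?

Among the four paths, in every pair that differs in both, the lower barrier in electronic energy above the separated molecules at ωB97M-V/def2-TZVP//B3LYP-D3(BJ)/def2-SVP in the gas phase goes with the lower reaction energy between the separate, relaxed molecules of the two sides.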